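The forecaster thought of a ring the moment it saw the two structures. As drawn, the reaction is `CC(C)/[CH:9]=[N+:8](\C)[CH2-:4].CC[C:6]#[CH:1]>>CC[C:6]1=[CH:1][C@H:9](C(C)C)[N:8](C)[CH2:4]1`. As drawn, from left to right, this step is a 1,3-dipolar cycloaddition of an azomethine ylide to an alkyne. Partner A is `[CH2-:4]/[N+:8](C)=[CH:9]/C(C)C`, which bears C4, N8 and C9, and partner B is `[CH:1]#[C:6]CC`, which bears C1 and C6.

Go through the drawing atom by atom, as one would with any route on the board. In partner A, N8 stands in the middle of a three-atom chain and carries the formal plus charge and a methyl group. C4 is a methylene end with the formal minus charge. C9 bears a hydrogen and the isopropyl group, and it is joined to N8 by the drawn double bond. In partner B, C1 is the terminal carbon with its hydrogen, and C6 bears the ethyl group. The product is a five-membered ring made of C4, N8, C9, C1 and C6. Two bonds form in the same step, C9-C1 and C4-C6. C9-N8 drops to a single bond. The two carbons of the old triple bond end up joined by the ring double bond, and the isopropyl group stays on C9.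

With only this drawing in hand, three questions come up. How high is the climb, how long are the new bonds at the top, and does the top look like the start or like the end?

The forecaster reasoned that partner A would be high in its filled frontier orbital because it carried only alkyl groups. It thought the plain alkyne of partner B would leave a moderate orbital gap. It argued that joining two molecules would cost entropy and add to the barrier in free energy. From that it guessed a figure for the climb. The forecaster reasoned that C9 would carry the larger share of the filled orbital of partner A, but was probably mistaken, as the isopropyl group should tip that orbital towards the unsubstituted end, C4. It reasoned that C1 would carry the larger share of the empty orbital of partner B. It expected C9-C1 to be the shorter of the two new bonds at the top. It expected C4-C6 to stay the longer because, on those premises, that pairing would be electronically less favourable. The forecaster judged that a strongly exergonic step between reactive partners would reach its top early with both new bonds still long.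

Now to the calculation. What follows is free energy (low modes after Grimme, 1 atm) at ωB97M-V/def2-TZVP on geometries from B3LYP-D3(BJ)/def2-SVP in the gas phase, with each barrier counted from the separated molecules, wherever nothing else is named. Over the whole step, from the two reactants to the ring, the calculation gives a reaction energy of -73.5 kcal/mol in free energy (low modes after Grimme, 1 atm) between the separate, relaxed molecules of the two sides at ωB97M-V/def2-TZVP//B3LYP-D3(BJ)/def2-SVP in the gas phase. On the way there, the step has to clear a barrier that comes to 13.0 kcal/mol in free energy (low modes after Grimme, 1 atm) above the separated molecules at ωB97M-V/def2-TZVP//B3LYP-D3(BJ)/def2-SVP in the gas phase. The blind forecast of 20.0 kcal/mol for the barrier in free energy (low modes after Grimme, 1 atm) above the separated molecules at ωB97M-V/def2-TZVP//B3LYP-D3(BJ)/def2-SVP in the gas phase proved 7.0 kcal/mol too high.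

What do the two partners bring to that climb? The computed orbitals include the HOMO of partner A at -4.0 eV at B3LYP-D3(BJ)/def2-SVP and the HOMO of partner B at -7.3 eV at B3LYP-D3(BJ)/def2-SVP. The gap from the HOMO of partner A to the LUMO of partner B at B3LYP-D3(BJ)/def2-SVP, 5.0 eV, is smaller than the gap from the HOMO of partner B to the LUMO of partner A at B3LYP-D3(BJ)/def2-SVP, 7.2 eV. Reaching the saddle point costs each partner something in shape. The electronic distortion energy of partner A at B3LYP-D3(BJ)/def2-SVP in the gas phase, 3.3 kcal/mol, is smaller than that of partner B, 4.6 kcal/mol. The other side of the ledger is an electronic interaction energy of -10.9 kcal/mol between the two distorted partners at the transition state at B3LYP-D3(BJ)/def2-SVP in the gas phase.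

Next come the new bonds, starting from where they finish. The end of the path has C9-C1 measuring 1.52 Å at the product end of the path and C4-C6 measuring 1.52 Å. The optimised saddle point has C9-C1 measuring 2.60 Å at the transition state. The forecast of 2.25 Å for C9-C1 proved 0.35 Å too short. The second new bond shows C4-C6 measuring 2.55 Å. The forecast of 2.45 Å for C4-C6 proved 0.10 Å too short, which counts as a hit. Side by side, C9-C1 at the transition state, 2.60 Å, is longer than C4-C6, 2.55 Å.

Lengths are one measure, and electrons are another. By bond order is meant the Wiberg bond order in the IAO basis, by charge the IAO charge, at B3LYP-D3(BJ)/def2-SVP. The pair of new bonds shows a C9-C1 bond order of 0.17 at the transition state and a C4-C6 bond order of 0.17. The old framework shows a C9-N8 bond order of 1.36, a C4-N8 bond order of 1.33 and a C1-C6 bond order of 2.68. Between the two molecules, partner A has given up 0.12 e of charge at the transition state, and partner B has taken up 0.12 e of charge at the transition state. Bond by bond, C9-C1 has covered 15% of the way to its product bond order at the transition state, and C4-C6 has covered 16% of the way to its product bond order. At the transition state, C4-C6 and C9-C1 are about equally far along. On average the two forming bonds stand at 16% of their change in bond order at the transition state. Concerning the look of the top of the climb, the blind forecast that the transition state would be early holds: the saddle point is early.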